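Draw the molecule out and look at what sits on the two chain carbons. `C[C:5](=[O:12])[O:7][CH2:10][CH2:2][O:3][CH:11]=[O:1]` has an ester on each end of a two-carbon chain: an acetate on C10 and a formate on C2. Each of these carbons also carries two hydrogens. Either ester can leave and take a hydrogen from the carbon next door, and the other ester stays on and ends up on a new double bond. Two paths start from this one molecule.

On path 2 the acetate leaves: `C[C:5](=[O:12])[O:7][CH2:10][CH2:2]OC=O>>C[C:5]([OH:12])=[O:7].O=CO[CH:2]=[CH2:10]`. H2-O12 forms, H2-C2 breaks and C10-O7 breaks. C2-C10 rises to a double bond, O7-C5 rises to a double bond and C5-O12 drops to a single bond. The acetate comes off as acetic acid, and vinyl formate remains.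

On path 1 the formate leaves: `CC(=O)O[CH2:10][CH2:2][O:3][CH:11]=[O:1]>>CC(=O)O[CH:10]=[CH2:2].[O:3]=[CH:11][OH:1]`. H10-O1 forms, H10-C10 breaks and C2-O3 breaks. C10-C2 rises to a double bond, O3-C11 rises to a double bond and C11-O1 drops to a single bond. The formate comes off as formic acid, and vinyl acetate remains. In both cases the carbonyl oxygen of the leaving ester takes the hydrogen from the carbon that holds the other ester, and the reacting atoms form a ring of six atoms at the transition state.

The forecaster reasoned that the ester staying behind would have nearly the same effect on the breaking carbon-hydrogen bond in both paths. It expected that the carbon-oxygen bond would stretch ahead of the hydrogen transfer, so the ester better at carrying negative charge should give the lower barrier. It reasoned that the formate should bear that charge better for want of the electron-releasing methyl of the acetate. The forecaster argued that formic acid should be the easier acid to expel, and that the acetate methyl would work against path 2. The forecaster expected that path 1 would have the lower barrier, and it guessed at the size of the gap as well.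

Energies are given in electronic energy at ωB97M-V/def2-TZVP//B3LYP-D3(BJ)/def2-SVP in the gas phase, unless something else is named, and a barrier is counted from the reactant at its lowest located minimum. On the order of the two barriers, the blind forecast that path 1 would have the lower barrier does not hold: the barrier in electronic energy above the reactant at its lowest located minimum at ωB97M-V/def2-TZVP//B3LYP-D3(BJ)/def2-SVP in the gas phase on path 2, 55.3 kcal/mol, is lower than that on path 1, 56.5 kcal/mol. The blind forecast of 2.0 kcal/mol for the gap by which path 1 would lie below the other, both barriers taken in electronic energy above the reactant at its lowest located minimum at ωB97M-V/def2-TZVP//B3LYP-D3(BJ)/def2-SVP in the gas phase, came out 3.2 kcal/mol too large.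

Now the transition states themselves, path 2 first. By bond order is meant the Wiberg bond order in the IAO basis, at B3LYP-D3(BJ)/def2-SVP. The optimised structure of path 2 has H2-O12 at 1.25 Å and H2-C2 at 1.37 Å and C10-O7 at 1.93 Å at the transition state of path 2. H2-C2 and C10-O7 are about equally far along at the transition state of path 2, and C10-O7 and H2-O12 are about equally far along at the transition state of path 2. Turning to path 1, the calculation has H10-O1 at 1.28 Å and H10-C10 at 1.34 Å and C2-O3 at 1.98 Å at the transition state of path 1. At the transition state of path 1, C2-O3 and H10-C10 are about equally far along.

The two barriers can now be set side by side. The barrier in electronic energy above the reactant at its lowest located minimum at ωB97M-V/def2-TZVP//B3LYP-D3(BJ)/def2-SVP in the gas phase of path 2 lies 1.2 kcal/mol below that of path 1. Path 2 is favoured over path 1, of the paths computed.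

How do the two transition states compare in shape? The transition state is central in both paths. The two paths are about the same in the mean share of their change in bond order that the three forming and breaking bonds have made and the synchronicity, all at the transition state.

And the far side of the reaction, with acetic acid and vinyl formate on one path, formic acid and vinyl acetate on the other? The reaction energy in electronic energy between the separate, relaxed molecules of the two sides at ωB97M-V/def2-TZVP//B3LYP-D3(BJ)/def2-SVP in the gas phase on path 1, 16.9 kcal/mol, and that on path 2, 17.1 kcal/mol, are about the same.

The level used for the geometries can be read on its own too, and there the barrier in electronic energy above the reactant at its lowest located minimum at B3LYP-D3(BJ)/def2-SVP in the gas phase on path 2, 51.6 kcal/mol, is lower than that on path 1, 52.8 kcal/mol.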